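In `FC(F)(F)c1cccc([CH2:8][OH:1])c1.C/[CH:7]=[N:5]/C>>FC(F)(F)c1cccc([CH:8]=[O:1])c1.C[CH2:7][NH:5]C`, the bonds to be made are H8-C7 and H1-N5, and the bonds to be broken are H8-C8 and O1-H1. As drawn, from left to right, this step is an uncatalysed transfer of two hydrogens from an alcohol to an imine. The alcohol `[OH:1][CH2:8]c1cccc(C(F)(F)F)c1` is a benzene ring with two substituents meta to each other: a trifluoromethyl group and a hydroxymethyl group. The carbon of the hydroxymethyl group, C8, is bonded to the ring, to O1, to H8 and to one further hydrogen, which stays on C8 throughout the step. O1 bears H1, so both hydrogens that move start on neighbouring atoms of the alcohol, H8 on carbon and H1 on oxygen. The imine `C/[CH:7]=[N:5]/C` has its double bond between C7 and N5. C7 bears a methyl group and one hydrogen, N5 bears a methyl group as its one substituent, and the two methyl groups are drawn on opposite sides of the double bond. H8 passes from C8 to C7, and H1 passes from O1 to N5. C8-O1 rises to a double bond, and C7-N5 drops to a single bond. The products are the aldehyde `[O:1]=[CH:8]c1cccc(C(F)(F)F)c1`, whose C8 bears the ring, one hydrogen and doubly bonded O1, and the secondary amine `C[CH2:7][NH:5]C`, whose C7 is now the methylene carbon of an ethyl group and whose N5 carries the former H1 beside its methyl and ethyl groups. The trifluoromethyl group and the ring carbons stay as drawn in the alcohol. Barriers from the separated molecules, in electronic energy, in the gas phase, on geometries optimised at B3LYP-D3(BJ)/def2-SVP. -6.8 kcal/mol: by so much this step's barrier moves from B3LYP/def2-SVP, 22.7 kcal/mol, to B3LYP-D3(BJ)/def2-SVP, 15.9 kcal/mol. Eight of ten of the 31 steps of its class computed alike show a move between -9.0 kcal/mol and -5.8 kcal/mol, with a median of -6.7 kcal/mol: this step lies inside that span. In eight of ten or more of these steps the class's median, added to the barrier at B3LYP/def2-SVP, gave the barrier at B3LYP-D3(BJ)/def2-SVP to within 2.3 kcal/mol: on a next step of the class computed alike allow for that much. Held against this step: the sum, 16.0 kcal/mol, lies 0.1 kcal/mol from the barrier at B3LYP-D3(BJ)/def2-SVP, 15.9 kcal/mol: inside the allowance. With the geometries unchanged, a better level, ωB97M-V/def2-TZVP, gives this step a barrier of 26.3 kcal/mol.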